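I start with the frontier orbitals of the two molecules in `C[C:1](C)=[O+:5][O-:6].N#Cc1cccc(C[NH2:8])c1>>C[C:1](C)([O:5][OH:6])[NH:8]Cc1cccc(C#N)c1`. Partner A is `C[C:1](C)=[O+:5][O-:6]`, which bears C1, O5 and O6, and partner B is `N#Cc1cccc(C[NH2:8])c1`, which bears H8 and N8. Partner A has the HOMO of partner A at -6.0 eV at B3LYP-D3(BJ)/def2-SVP and the LUMO of partner A at -1.6 eV at B3LYP-D3(BJ)/def2-SVP. Partner B has the HOMO of partner B at -6.7 eV at B3LYP-D3(BJ)/def2-SVP and the LUMO of partner B at -1.7 eV at B3LYP-D3(BJ)/def2-SVP. Which filled orbital lies closest to which empty one? I pair them both ways: the gap from the HOMO of partner B to the LUMO of partner A at B3LYP-D3(BJ)/def2-SVP, 5.1 eV, is larger than the gap from the HOMO of partner A to the LUMO of partner B at B3LYP-D3(BJ)/def2-SVP, 4.3 eV. Does that gap tell me which partner gives electrons? I leave that open until I reach the saddle point.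

As drawn, from left to right, this step is an addition of an N-H bond across a carbonyl oxide.

Now I go to the drawing and write down what it demands. C1 carries two methyl groups and is double-bonded to O5. O5 bears the positive formal charge. O6, the terminal oxygen, bears the negative one. N8 is the nitrogen of an amino group on a methylene carbon, and that carbon is joined to a benzene ring that also carries the cyano group. H8 is bonded to N8. Two bonds form: C1-N8 and O6-H8. One bond breaks: N8-H8. C1-O5 drops to a single bond. So O5 and O6 stay joined, and a peroxide chain grows on C1. Three questions follow. Which new bond comes first? Does the hydrogen move along with it, or once the carbon-nitrogen bond stands? Where between the two ends does the saddle point lie?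

I need my yardstick for bonds. The bond orders are of Wiberg's kind, in the IAO basis and the charges are IAO charges, at B3LYP-D3(BJ)/def2-SVP. I begin with the geometry. The saddle point has 2.10 Å for C1-N8 and 1.85 Å for O6-H8 and 1.05 Å for N8-H8 at the transition state. For comparison, the path opens with N8-H8 measuring 1.03 Å at the reactant end of the path. How far has each bond come? C1-N8 has made 32% of its change in bond order at the transition state. Next, O6-H8 has made 7% of its change in bond order, and N8-H8 has made 8% of its change in bond order. I settle the sequence now: along the path C1-N8 changes before O6-H8, and along the path O6-H8 and N8-H8 change together. What is moving at this point? The calculation has a single imaginary frequency of 209i cm-1. In that motion, C1-N8 makes up 63% of the stretching of the three forming and breaking bonds in the imaginary mode, and O6-H8 makes up 37% of the stretching of the three forming and breaking bonds in the imaginary mode. That leaves the position, which I can now state: the saddle point is early, and the path has a single stage.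

Back to my open question on the electrons. Which way has charge gone by now? Partner B has given up 0.17 e of charge at the transition state, and partner A has taken up 0.17 e of charge at the transition state. I check this on the attacking atom: N8 starts with a charge of -0.56 e on N8 at the reactant end of the path and stands at a charge of -0.44 e on N8 at the transition state.

Energies are next. Here the level is ωB97M-V/def2-TZVP//B3LYP-D3(BJ)/def2-SVP in the gas phase, energies are told in free energy (harmonic, 1 atm) and a barrier is measured from the complex of the two partners, save where something else is named. What does it cost to bend each partner into shape? Partner A pays an electronic distortion energy of partner A of 13.4 kcal/mol at B3LYP-D3(BJ)/def2-SVP in the gas phase. Partner B pays an electronic distortion energy of partner B of 3.2 kcal/mol at B3LYP-D3(BJ)/def2-SVP in the gas phase. Against these costs stands an electronic interaction energy of -26.6 kcal/mol between the two distorted partners at the transition state at B3LYP-D3(BJ)/def2-SVP in the gas phase.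

How high is the climb? The calculation gives a 7.2 kcal/mol barrier in free energy (harmonic, 1 atm) above the complex of the two partners at ωB97M-V/def2-TZVP//B3LYP-D3(BJ)/def2-SVP in the gas phase. I have one thing left to ask: where does the step end? It ends with a -27.2 kcal/mol reaction energy in free energy (harmonic, 1 atm) between the minima at the two ends of the path at ωB97M-V/def2-TZVP//B3LYP-D3(BJ)/def2-SVP in the gas phase.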